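Notes to self on the formyl shift of `C/[CH:9]=[C:7](/O)N[O:3][CH:2]=O` to `C[C@H:9]([CH:2]=O)[C@@:7]1(O)N[O:3]1`. The forecaster's first thought was that this should be an acyl shift across the carbon-carbon double bond, coupled to a ring closure. What can be read off the drawings is this. In the reactant the formyl carbon C2 hangs on O3, O3 hangs on the nitrogen, and the nitrogen sits on C7, the alkene carbon that also carries the hydroxyl group. C9 is the other alkene carbon and bears the methyl group. In the product C2 is bonded to C9, and O3 is bonded to C7 while keeping its bond to nitrogen, so a three-membered ring of C7, nitrogen and O3 closes. With labels: `C/[CH:9]=[C:7](/O)N[O:3][CH:2]=O>>C[C@H:9]([CH:2]=O)[C@@:7]1(O)N[O:3]1`. The changes are that C2-C9 forms, C7-O3 forms and C2-O3 breaks. The alkene bond is drawn single in the product.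

Now the forecast, kept short. The forecaster reasoned that C9 should be a willing nucleophile, pushed by the hydroxyl group and the nitrogen lone pair. It thought the formyl carbon would be a good electrophile, so the new carbon-carbon contact should want to form. Against that, the forecaster judged the geometry to be poor, since a small ring holding nitrogen and oxygen would be costly to build. It also expected the product to give up a formate ester for that small ring, so the step should cost energy or at best come out even. From there the forecaster argued that the transition state would look like the product. It therefore expected a demanding climb, with the new carbon-carbon bond already short at the saddle point and the breaking carbon-oxygen bond stretched a good way.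

On to the calculation, geometry to start with. The reacting atoms C2, O3, C7 and C9 form a ring of four atoms at the transition state, and the saddle point carries a single imaginary frequency of 470i cm-1. The bond to look at now is the new carbon-carbon one. The optimised saddle point has C2-C9 measuring 1.77 Å at the transition state, against C2-C9 measuring 1.52 Å at the product end of the path. The blind forecast of 2.05 Å for C2-C9 at the transition state was 0.28 Å too long. Next the bond that lets the formyl group go. It starts as C2-O3 measuring 1.34 Å at the reactant end of the path, and the saddle point shows C2-O3 measuring 1.72 Å at the transition state. On this distance, the forecast of 1.95 Å for C2-O3 was 0.23 Å too long. The ring-closing contact is the third one, and here C2-O3 at the transition state, 1.72 Å, is shorter than C7-O3, 1.98 Å.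

How far has each bond come? A convention for my later self: the bond orders are of Wiberg's kind, in the IAO basis and the charges are IAO charges, at B3LYP-D3(BJ)/def2-SVP. For the carbon-carbon bond, C2-C9 has covered 65% of the way to its product bond order at the transition state. For the formyl-oxygen bond, C2-O3 has covered 52% of the way to its product bond order. For the ring closure, C7-O3 has covered 22% of the way to its product bond order. The alkene bond appears as C7-C9 with a bond order of 1.17. Regarding the ring closure against the carbon-carbon bond, at the transition state, C7-O3 is less advanced than C2-C9, and along the path C7-O3 lags behind C2-C9. Against the breaking bond, along the path C2-O3 changes before C7-O3. The motion at the saddle point can be split up as well: C2-C9 makes up 45% of the stretching of the three forming and breaking bonds in the imaginary mode, and C7-O3 makes up 17% of the stretching of the three forming and breaking bonds in the imaginary mode. Worth noting too that the path has a single stage. Over the whole set, on average the three forming and breaking bonds stand at 47% of their change in bond order at the transition state. As to where the saddle point sits on the path, the blind forecast that the transition state would be late does not hold: the transition state is central.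

Charges, reactant beside saddle point. O3 goes from a charge of -0.24 e on O3 at the reactant end of the path to a charge of -0.38 e on O3 at the transition state. C7 goes from a charge of 0.29 e on C7 at the reactant end of the path to a charge of 0.45 e on C7 at the transition state.

Energies come at the end. The convention: unless something else is named, an energy here is an electronic energy at M06-2X/def2-TZVP on geometries from B3LYP-D3(BJ)/def2-SVP in the gas phase, and a barrier is counted from the minimum at the reactant end of the path. Between the two ends the calculation finds a reaction energy in electronic energy between the minima at the two ends of the path at M06-2X/def2-TZVP//B3LYP-D3(BJ)/def2-SVP in the gas phase that comes to 12.6 kcal/mol. For the climb I have three methods on the same structures. One gives a barrier of 58.1 kcal/mol in electronic energy above the minimum at the reactant end of the path at B3LYP-D3(BJ)/def2-SVP in the gas phase. Another gives a barrier of 56.8 kcal/mol in electronic energy above the minimum at the reactant end of the path at ωB97M-V/def2-TZVP//B3LYP-D3(BJ)/def2-SVP in the gas phase. The one to keep in mind is a barrier of 60.3 kcal/mol in electronic energy above the minimum at the reactant end of the path at M06-2X/def2-TZVP//B3LYP-D3(BJ)/def2-SVP in the gas phase. The blind forecast of 39.0 kcal/mol for the barrier in electronic energy above the minimum at the reactant end of the path at M06-2X/def2-TZVP//B3LYP-D3(BJ)/def2-SVP in the gas phase was 21.3 kcal/mol too low.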